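`C1COC([C@@H:6]([CH2:4][CH:9]=[CH2:3])[CH:2]=[CH2:5])O1`

One bond has to be made, C3-C5, and one has to be broken, C4-C6, in this reaction: `C1COC([C@@H:6]([CH2:4][CH:9]=[CH2:3])[CH:2]=[CH2:5])O1>>C1COC(/[CH:6]=[CH:2]\[CH2:5][CH2:3][CH:9]=[CH2:4])O1`. As drawn, from left to right, this step is a Cope rearrangement.

What are you starting from? The reactant is an open-chain diene carrying a five-membered ring, a dioxolane, with two oxygens and three carbons. The ring carbon between the two oxygens is bonded to C6, a stereocentre that bears one hydrogen. What else sits on C6? Two carbon arms. One is a vinyl group: C2, double-bonded to the terminal methylene C5. The other is an allyl group: the methylene C4, then C9, double-bonded to the terminal methylene C3. So you can trace a chain of six carbons, C5, C2, C6, C4, C9, C3, with a double bond at each end and C4-C6 in the middle.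

Which atoms react? All six of that chain. The two end carbons, C3 and C5, are joined by C3-C5, the new bond, and C4-C6 breaks. C3-C9 drops to a single bond, and C2-C5 drops to a single bond. C9-C4 rises to a double bond, and C6-C2 rises to a double bond. At the saddle point these reacting atoms form a ring of six atoms, a chair.

What is new in the product? C5 and C3 are now methylene groups bonded to each other. C4 is now a terminal methylene double-bonded to C9. C6 now bears one hydrogen and the ring carbon and is double-bonded to C2, drawn cis, with the ring and the chain on the same side of that double bond.

On geometries from B3LYP-D3(BJ)/def2-SVP throughout: electronic energies in the gas phase, with barriers from the reactant at its lowest located minimum. -1.9 kcal/mol: by so much this step's barrier moves from B3LYP/def2-SVP, 36.1 kcal/mol, to B3LYP-D3(BJ)/def2-SVP, 34.2 kcal/mol. Its class, 506 steps computed alike, has a median of -2.6 kcal/mol for that change, with eight of ten from -5.0 kcal/mol to -1.6 kcal/mol: this step lies inside that span. Add the class's median to a barrier at B3LYP/def2-SVP: in eight of ten or more of these steps the sum lay within 2.4 kcal/mol of the barrier at B3LYP-D3(BJ)/def2-SVP; on a next step of the class allow for as much. This step's own sum, 33.5 kcal/mol, misses its barrier at B3LYP-D3(BJ)/def2-SVP by 0.7 kcal/mol: within the allowance.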